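Start with what sits around the reacting atoms. In `CC(C)(C)[O-:7]` the oxygen O7 carries the negative charge and is bonded to a carbon that holds three methyl groups. In `C=C[CH2:8][Br:6]` the carbon C8 is a methylene group with the bromine Br6 on one side and a vinyl group on the other. The products are the ether `C=C[CH2:8][O:7]C(C)(C)C` and the bromide ion `[Br-:6]`. Two bonds change in this one step: O7-C8 forms and C8-Br6 breaks.

How high is the saddle point of this step? And does the answer depend on the kind of energy in which it is quoted? One saddle point can carry several barriers, all of them correct, and it pays to walk through them one by one.

A convention comes before any number: what follows is electronic energy at ωB97M-V/def2-TZVP on geometries from B3LYP-D3(BJ)/ma-def2-SVP (with p functions on hydrogen) in a conductor-like polarizable continuum model of acetonitrile wherever nothing else is named, with each barrier counted from the separated molecules; the geometries were optimised in that medium too. In the bare form, the calculation finds a barrier in electronic energy above the separated molecules at ωB97M-V/def2-TZVP//B3LYP-D3(BJ)/ma-def2-SVP (with p functions on hydrogen) in a conductor-like polarizable continuum model of acetonitrile that comes to 4.3 kcal/mol.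

The next kind includes the vibrations at rest. Here going from electronic energy to electronic energy with zero-point energy at B3LYP-D3(BJ)/ma-def2-SVP (with p functions on hydrogen) in a conductor-like polarizable continuum model of acetonitrile moves the barrier, counted from the separated molecules, by 0.2 kcal/mol, which counts as about the same.

Then comes the enthalpy. The enthalpy of activation is the heat content of the transition state minus that of the starting molecules, thermal energy of motion included. For this pair, going from electronic energy to enthalpy at B3LYP-D3(BJ)/ma-def2-SVP (with p functions on hydrogen) in a conductor-like polarizable continuum model of acetonitrile moves the barrier, counted from the separated molecules, by 0.5 kcal/mol, which counts as about the same.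

What happens on the way to free energy? With all vibrations treated as harmonic, going from electronic energy to free energy (harmonic, 1 atm) at B3LYP-D3(BJ)/ma-def2-SVP (with p functions on hydrogen) in a conductor-like polarizable continuum model of acetonitrile raises the barrier, counted from the separated molecules, by 10.0 kcal/mol. The resulting figure is a barrier in free energy (harmonic, 1 atm) above the separated molecules at ωB97M-V/def2-TZVP//B3LYP-D3(BJ)/ma-def2-SVP (with p functions on hydrogen) in a conductor-like polarizable continuum model of acetonitrile that comes to 14.3 kcal/mol.

The soft vibrations can be handled in another way. With that treatment, going from electronic energy to free energy (low modes after Grimme, 1 atm) at B3LYP-D3(BJ)/ma-def2-SVP (with p functions on hydrogen) in a conductor-like polarizable continuum model of acetonitrile raises the barrier, counted from the separated molecules, by 11.3 kcal/mol.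

What remains is the standard state, which for a chemist who thinks in concentrations is the molar one. With the harmonic treatment the computed value is a barrier in free energy (harmonic, 1 M) above the separated molecules at ωB97M-V/def2-TZVP//B3LYP-D3(BJ)/ma-def2-SVP (with p functions on hydrogen) in a conductor-like polarizable continuum model of acetonitrile that comes to 12.4 kcal/mol. With both choices applied, the same saddle point has a barrier in free energy (low modes after Grimme, 1 M) above the separated molecules at ωB97M-V/def2-TZVP//B3LYP-D3(BJ)/ma-def2-SVP (with p functions on hydrogen) in a conductor-like polarizable continuum model of acetonitrile that comes to 13.7 kcal/mol.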